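Notes to self on the alkane and acid step, worth redoing without looking anything up. The reaction as drawn: `C[C:4](O)=[O:5].C[CH:7](C)[CH3:3]>>C[C:7](C)=[CH2:3].C[CH:4](O)[OH:5]`. Start with the left side. C4 carries a methyl group, a hydroxyl group and the double bond to O5. In the other partner, C7 carries two methyl groups, the hydrogen H7 and the carbon C3, and C3 is a methyl carbon that holds H3. So C3 and C7 are neighbours, and the two hydrogens that leave sit on this pair. C4 and O5 are neighbours too, and the same two hydrogens arrive on that pair. No formal charge appears on either side.

Now what must change. H7 goes from C7 to C4, and H3 goes from C3 to O5. Two bonds form, H7-C4 and H3-O5. Two bonds break, C7-H7 and C3-H3. C7-C3 rises to a double bond, and C4-O5 drops to a single bond. On the right, C3 is a methylene end with C7 holding its two methyl groups. C4 bears the methyl group, the original hydroxyl group, the former H7 and O5, and O5 holds the former H3. At the transition state C4, H7, C7, C3, H3 and O5 make a ring of six atoms.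

The forecaster reasoned that nothing here was activated. It reasoned that C7-H7 and C3-H3 both belonged to a saturated alkane. The hydroxyl group on C4 should make that carbon less electrophilic, and hydride acceptance there should be reluctant. The forecaster concluded that the products would be far less stable than the acid and the alkane. From these points the forecaster inferred a figure for the barrier. The transition state should then sit close to the products, and it should be late. The forecaster judged the hydride transfer to be the demanding event. O5 was thought to collect the proton readily once the methyl hydrogen began to stretch. The forecaster expected H3-O5 to change before C7-H7. H7 should finish its migration only after the saddle point. The forecaster concluded that this unevenness would be a matter of degree, and it expected a path in one stage through a single saddle.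

Time for the path, and two conventions to keep in mind. Unless something else is named, an energy here is an electronic energy at B3LYP-D3(BJ)/def2-SVP in the gas phase, and a barrier is counted from the complex of the two partners. By bond order is meant the Wiberg bond order in the IAO basis.

The thing to look at is where H7 and H3 stand between their old and new partners: at 50% of the stretch of the path in which the bonds change the electronic energy at B3LYP-D3(BJ)/def2-SVP in the gas phase is 57.4 kcal/mol above the complex of the two partners, with H7-C4 at 1.31 Å (bond order 0.48), H3-O5 at 1.37 Å (0.29), C7-H7 at 1.42 Å (0.44), C3-H3 at 1.23 Å (0.62).

Where does the transition state lie? The transition state comes at 56% of the stretch of the path in which the bonds change. The blind forecast that the transition state would be late does not hold: judged by how far the bond changes have come, the transition state is central.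

How high is that saddle? The calculation puts it at a barrier of 59.6 kcal/mol in electronic energy above the complex of the two partners at B3LYP-D3(BJ)/def2-SVP in the gas phase. Beside it stands a barrier of 65.3 kcal/mol in electronic energy above the complex of the two partners at ωB97M-V/def2-TZVP//B3LYP-D3(BJ)/def2-SVP in the gas phase. On the height, the blind forecast of 68.0 kcal/mol for the barrier in electronic energy above the complex of the two partners at B3LYP-D3(BJ)/def2-SVP in the gas phase came out 8.4 kcal/mol too high.

Next question for my notes: do the four bonds change together, or one after the other? For the pair around H7, H7-C4 is half changed at 49% of the stretch of the path in which the bonds change, and C7-H7 is half changed at 49% of that stretch. For the pair around H3, H3-O5 is half changed at 55% of that stretch, and C3-H3 is half changed at 54% of that stretch. At the saddle, C3-H3 and H3-O5 are about equally far along at the transition state. The sequence: the blind forecast that H3-O5 would change before C7-H7 along the path has the numbers leaning against it: they put C7-H7 ahead, though not by enough on every measure for a firm call. The forecast that the path would run in one stage holds: the path has a single stage.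

Now the same four bonds once more: at 97% of the stretch of the path in which the bonds change the electronic energy at B3LYP-D3(BJ)/def2-SVP in the gas phase is 43.1 kcal/mol above the complex of the two partners, with H7-C4 at 1.09 Å (bond order 0.87), H3-O5 at 0.98 Å (0.78), C7-H7 at 1.84 Å (0.05), C3-H3 at 1.82 Å (0.08).

At 97% of that stretch the path is not yet at its end: the energy there lies 16.8 kcal/mol above the minimum at the product end of the path. The calculation arrives at a reaction energy in electronic energy between the minima at the two ends of the path at B3LYP-D3(BJ)/def2-SVP in the gas phase that comes to 26.3 kcal/mol.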